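On seeing `[CH2:10]=[CH:2][CH2:3][O:6][c:9]1[cH:7][cH:4][cH:5]c(C2CC2)c1` next to `[CH2:3]=[CH:2][CH2:10][C@H:7]1[CH:4]=[CH:5]C(C2CC2)=C[C:9]1=[O:6]`, the forecaster thought of an allyl group walking from oxygen onto the ring. The drawings alone say what has to happen. The allyl chain C3, C2, C10 hangs on O6, and O6 sits on the ring carbon C9. Next to C9 lies C7, which carries a hydrogen in the starting ether. In the product C7 still carries that hydrogen and also the allyl chain, now attached through C10. So C7-C10 forms, and O6-C3 breaks. In the drawn product C9-O6 rises to a double bond, and C3-C2 rises to a double bond as well, while C2-C10 drops to a single bond. The cyclopropyl group stays on its ring carbon, opposite C7, and is untouched in both drawings. With labels the whole change reads `c1c(C2CC2)[cH:5][cH:4][cH:7][c:9]1[O:6][CH2:3][CH:2]=[CH2:10]>>C1=C(C2CC2)[CH:5]=[CH:4][C@H:7]([CH2:10][CH:2]=[CH2:3])[C:9]1=[O:6]`.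

The forecaster reasoned that the main cost would be the loss of the benzene ring's special stability. It thought the new carbonyl group would pay back only part of that cost. With no solvent around to help, the forecaster expected a barrier above that of the same shift in an open-chain ether. The cyclopropyl group was expected to take no direct part, and the forecaster thought it would ease the barrier only slightly.

For the geometry, the forecaster reasoned that the carbon-oxygen bond would have to stretch before the ring carbon could take hold of the alkene end. It pictured the ring carbon as reluctant to give up its flat arrangement, so the forming bond was expected to be the longer of the two gaps. The forecaster judged that the ring would still keep much of its original character at the saddle point while the dienone would not yet have developed. It concluded that the transition state would be central.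

Now to the optimised saddle point. Six of the labelled atoms, C3, C2, C10, C7, C9 and O6, make up a ring there, in a chair shape, and the changes at C7-C4 and C4-C5 lie outside that ring. The bond being made comes in with a C7-C10 distance of 2.20 Å at the transition state, against a C7-C10 distance of 1.56 Å at the product end of the path. On that gap, the blind forecast of 2.25 Å for C7-C10 at the transition state is 0.05 Å longer than the calculated value and counts as a hit. The bond being given up starts from an O6-C3 distance of 1.42 Å at the reactant end of the path, and the saddle point has an O6-C3 distance of 2.10 Å at the transition state. The forecast of 1.95 Å for O6-C3 is 0.15 Å shorter than the calculated value and counts as a hit.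

Lengths are one way to look at the two bonds; bond orders are another. A word on definitions: charges are IAO charges and bond orders are Wiberg bond orders in the IAO basis, at B3LYP-D3(BJ)/def2-SVP. The computed structure has C7-C10 with a bond order of 0.37 at the transition state and O6-C3 with a bond order of 0.30. Around the six-membered arrangement the calculation finds C9-O6 with a bond order of 1.43, C3-C2 with a bond order of 1.51 and C2-C10 with a bond order of 1.43. On the ring side of C7 there are C7-C9 with a bond order of 1.17 and C7-C4 with a bond order of 1.26, and one bond further out stands C4-C5 with a bond order of 1.60. Counted as progress, O6-C3 has covered 68% of the way to its product bond order, while C7-C10 has covered 39% of the way to its product bond order. As for the course of the path, along the path the bonds change in one stage, and on average the two forming and breaking bonds stand at 54% of their change in bond order at the transition state. Where the saddle point lies between the two ends is the next question: the blind forecast that the transition state would be central holds: the transition state is central.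

The oxygen is worth a look too. It carries -0.33 e on O6 at the reactant end of the path and -0.45 e on O6 at the transition state.

That leaves the energies. For these, what follows is electronic energy at ωB97M-V/def2-TZVP on geometries from B3LYP-D3(BJ)/def2-SVP in the gas phase wherever nothing else is named, with each barrier counted from the reactant at its lowest located minimum. The dienone side comes out with a reaction energy in electronic energy between the separate, relaxed molecules of the two sides at ωB97M-V/def2-TZVP//B3LYP-D3(BJ)/def2-SVP in the gas phase that comes to 7.9 kcal/mol. The climb to the chair saddle point is a barrier in electronic energy above the reactant at its lowest located minimum at ωB97M-V/def2-TZVP//B3LYP-D3(BJ)/def2-SVP in the gas phase that comes to 39.8 kcal/mol. Set against this number, the blind forecast of 33.0 kcal/mol for the barrier in electronic energy above the reactant at its lowest located minimum at ωB97M-V/def2-TZVP//B3LYP-D3(BJ)/def2-SVP in the gas phase lies 6.8 kcal/mol under the calculated value.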